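`C[C:8](C)=[N+:6]=[N-:3].C[C:7](C)=[CH:5]CC#N`

Cyanomethyl on C5 in one member, ethyl on C5 in the other: that is the whole change. Both groups reach C5 through a methylene, and this methylene carries a cyano group in the cyanomethyl member and a methyl group in the ethyl member. The diazo partner `CC(C)=[N+]=[N-]` stays as it is, and the alkene is `CC(C)=CCC#N` in one case and `CCC=C(C)C` in the other. Drawn out with labels, the cyanomethyl reaction is `C[C:8](C)=[N+:6]=[N-:3].C[C:7](C)=[CH:5]CC#N>>C[C:8]1(C)[N:6]=[N:3][C:7](C)(C)[CH:5]1CC#N` and the ethyl reaction is `C[C:8](C)=[N+:6]=[N-:3].CC[CH:5]=[C:7](C)C>>CC[CH:5]1[C:8](C)(C)[N:6]=[N:3][C:7]1(C)C`.

Reading the drawing: C8 is the diazo carbon with its two methyl groups, N3 is the terminal nitrogen, C5 and C7 are the alkene carbons, and C7 carries two methyl groups. Two bonds form in the same step, C8-C5 and N3-C7. C8-N6 drops to a single bond, C5-C7 drops to a single bond, and the product is a ring of five atoms: C8, N6, N3, C7 and C5. The varied group stands directly on an atom that gains a bond, C5, the carbon end of C8-C5. N3-C7 forms at the neighbouring alkene carbon.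

Open points for these notes: how high is the barrier with each group, how do the two new bonds compare at each transition state, and where does each reaction end?

Barrier to begin with. Unless something else is named, an energy here is an electronic energy at ωB97M-V/def2-TZVP on geometries from B3LYP-D3(BJ)/def2-SVP in the gas phase and a barrier is counted from the separated molecules. For this pair, going from the cyanomethyl member to the ethyl member raises the barrier in electronic energy above the separated molecules at ωB97M-V/def2-TZVP//B3LYP-D3(BJ)/def2-SVP in the gas phase by 2.5 kcal/mol, from 12.4 kcal/mol to 14.9 kcal/mol.

Now the transition states, and a convention for the bonds: the bond orders are of Wiberg's kind, in the IAO basis, at B3LYP-D3(BJ)/def2-SVP. C8-C5 is the new bond at the carbon that holds the varied group, and N3-C7 is its partner. Take the cyanomethyl member: how does C8-C5 stand against N3-C7? C8-C5 and N3-C7 are about equally far along at the transition state of the cyanomethyl member. And with ethyl on C5? C8-C5 and N3-C7 are about equally far along at the transition state of the ethyl member. Where do the two transition states sit on the path? The transition state is early in both members. Laid side by side, the two members are about the same in the C8-C5 distance, the N3-C7 distance, the mean share of their change in bond order that the two forming bonds have made and the synchronicity, all at the transition state.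

Where does the step end, once the ring is closed? The reaction energy in electronic energy between the separate, relaxed molecules of the two sides at ωB97M-V/def2-TZVP//B3LYP-D3(BJ)/def2-SVP in the gas phase for the cyanomethyl member, -43.9 kcal/mol, and that for the ethyl member, -43.1 kcal/mol, are about the same.

And the barriers from the geometry calculation itself? The barrier in electronic energy above the separated molecules at B3LYP-D3(BJ)/def2-SVP in the gas phase for the ethyl member, 11.8 kcal/mol, is higher than that for the cyanomethyl member, 9.0 kcal/mol.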